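`[BH3-:7][NH3+:6].C/[N:2]=[CH:5]/c1ccc(Cl)cc1>>[BH2:7][NH2:6].C[NH:2][CH2:5]c1ccc(Cl)cc1`

`[BH3-:7][NH3+:6].C/[CH:5]=[N:2]/C>>[BH2:7][NH2:6].C[CH2:5][NH:2]C`

Read from left to right, both reactions drawn here are of one class: each is a transfer of two hydrogens from an amine borane to an imine.

One thing differs between the two drawings: the group on C5, a 4-chlorophenyl ring in the 4-chlorophenyl member and a methyl group in the methyl member. That group sits right on a reacting atom. C5 is the imine carbon, and it picks up a hydrogen. In the ring, the chlorine stands para to the carbon bonded to C5.

The rest is shared. Both members use the amine borane `[BH3-:7][NH3+:6]`, drawn with a positive nitrogen N6 and a negative boron B7; H6 sits on N6 and H7 on B7. Its partner in each member is an imine with a methyl group on N2 and a double bond between C5 and N2. Two bonds form, H6-N2 and H7-C5, and two break, H6-N6 and B7-H7. C5-N2 drops to a single bond.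

Each member gives two products. One is the neutral boron-nitrogen molecule, drawn with B7 and N6 still bonded and two hydrogens on each. The other is a secondary amine with the former H6 on N2 and the former H7 on C5: N2 keeps its methyl group, and C5 keeps the 4-chlorophenyl ring in the 4-chlorophenyl member and the methyl group in the methyl member.

For either member a barrier is the height above the separated molecules; gaps of 1.0 kcal/mol or less are left uncalled; the level and the medium stay the same throughout: B3LYP-D3(BJ)/def2-SVP, in the gas phase; both kinds of energy are computed on one set of geometries, optimised at B3LYP-D3(BJ)/def2-SVP, with the harmonic frequencies from there; the free energies are for 298.15 K, each molecule taken as an ideal gas at 1 atm; from two separated molecules a barrier in free energy also counts the free motion that is lost when the two move as one at the saddle point, which the electronic energy leaves out.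

In electronic energy the barrier is 7.1 kcal/mol for the 4-chlorophenyl member and 5.2 kcal/mol for the methyl member; between the two lies a gap of 1.9 kcal/mol, the methyl member being the lower.

In free energy one finds a barrier of 16.2 kcal/mol for the 4-chlorophenyl member and of 14.9 kcal/mol for the methyl member: the two lie 1.3 kcal/mol apart, and the methyl member has the lower barrier.

The change from electronic energy to free energy moves the 4-chlorophenyl member's barrier by +9.1 kcal/mol and the methyl member's by +9.7 kcal/mol; the gap, the methyl member's barrier less the 4-chlorophenyl member's, goes from -1.9 kcal/mol to -1.3 kcal/mol: a move of 0.6 kcal/mol.

Taking the counted pairs of the class together, 78 pairs of 80 reactions, the same change of the kind of energy moves a barrier by 10.5 kcal/mol in the median and a pair's gap by 0.6 kcal/mol, sizes without sign; eight of ten gaps move by 1.1 kcal/mol or less; among the 46 pairs with a called gap in electronic energy the order is the same in free energy for 34, the other way round for none and too close to call for 12; this pair is one of those counted.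

When a further pair of the class is taken up, the estimate of the gap in free energy is the gap in electronic energy, to within 1.1 kcal/mol in eight cases of ten; a single barrier is another matter: its median move, 10.5 kcal/mol, is at least twice the gap's, 0.6 kcal/mol; these numbers leave aside how near the harmonic treatment comes to the truth.

For this pair the gap's move is 0.6 kcal/mol: within the 1.1 kcal/mol that covers eight cases of ten; the methyl member has the lower barrier in electronic energy and in free energy alike: the order holds.

How often such an estimate holds was counted on some computed cases of the class; for further cases it may hold less often.

Outside that comparison, on the same geometries, the more reliable ωB97M-V/def2-TZVP gives electronic barriers of 14.1 kcal/mol for the 4-chlorophenyl member and 12.7 kcal/mol for the methyl member.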